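`C[C:8]1([N:3]=[C:6]=N)[O:5][CH2:7]1`

The carbon C8 carries a methyl group and sits in a three-membered ring with O5 and C7. C7 is a methylene group, and O5 is the only oxygen in the molecule. C8 also bears N3, the inner nitrogen of a cumulated chain: N3 is double-bonded to C6, and C6 is double-bonded to a terminal nitrogen that bears a hydrogen atom. C6 stands two bonds away from C8, reached through N3. The reaction as drawn is `C[C:8]1([N:3]=[C:6]=N)[O:5][CH2:7]1>>[H]/N=[c:6]1/[n:3][c:8]1C.[O:5]=[CH2:7]`. On the right the ring of C8, O5 and C7 is gone. O5 and C7 leave as formaldehyde, `[CH2:7]=[O:5]`, and C6, N3 and C8 make up a new three-membered ring, `[H]/N=[c:6]1/[n:3][c:8]1C`, in which C8 keeps the methyl group and C6 carries the imine nitrogen outside the ring. C7-C8 breaks. C8-O5 breaks as well. C6-C8 forms, and C7-O5 rises to a double bond. C8 is an end of each bond that breaks and of the bond that forms.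

From the structures one would expect C8-O5 to lengthen first. Stretching that bond should place positive character on C8, and the lone pair of N3 should stabilize it, while the oxygen should become alkoxide-like. Breaking C7-C8 first would put negative charge on a carbon with no good acceptor and positive charge on C7 with only oxygen help. Once C8-O5 was stretched, the oxygen should push out C7 as formaldehyde. C8 should then be trapped by C6 in the same descent. The forecaster pictured two stages through one saddle, with carbon-oxygen cleavage governing the transition state and a second phase joining carbon-carbon cleavage to ring closure. The forecaster expected the step to be strongly uphill, so the transition state should resemble the products and lie late. The forecaster judged the barrier from the bond reorganization that the step would need.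

Following the path from the reactant end means watching the three bonds at C8. Barriers are counted from the minimum at the reactant end of the path; unless something else is named they are given in electronic energy, in the gas phase, at B3LYP-D3(BJ)/def2-SVP. By bond order is meant the Wiberg bond order in the IAO basis, by charge the IAO charge. Near the start of the stretch in which the bonds change, the distances around C8 are the things to look at. 1% into the stretch of the path in which the bonds change, the electronic energy at B3LYP-D3(BJ)/def2-SVP in the gas phase stands at 22.3 kcal/mol above the minimum at the reactant end of the path; C6-C8 is 2.05 Å long (bond order 0.07), C7-C8 is 1.44 Å long (0.99), C8-O5 is 1.63 Å long (0.80).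

Where along this stretch does the saddle point lie? The transition state lies at 69% of the stretch of the path in which the bonds change. The calculation gives a barrier of 83.1 kcal/mol in electronic energy above the minimum at the reactant end of the path at B3LYP-D3(BJ)/def2-SVP in the gas phase. Beside it stands a barrier of 87.1 kcal/mol in electronic energy above the minimum at the reactant end of the path at ωB97M-V/def2-TZVP//B3LYP-D3(BJ)/def2-SVP in the gas phase. On the height of the saddle, the blind forecast of 50.0 kcal/mol for the barrier in electronic energy above the minimum at the reactant end of the path at B3LYP-D3(BJ)/def2-SVP in the gas phase was 33.1 kcal/mol too low.

The three bonds can now be compared at the saddle point itself. C8-O5 and C6-C8 are about equally far along at the transition state. C8-O5 is further along than C7-C8 at the transition state. At the transition state, C6-C8 is further along than C7-C8. The blind forecast that the transition state would be late holds: judged by how far the bond changes have come, the transition state is late.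

Do these bonds change together or one after the other? C8-O5 is half changed at 48% of the stretch of the path in which the bonds change; C6-C8 is half changed at 53% of that stretch; C7-C8 is half changed at 71% of that stretch. Along the path C7-C8 lags behind C6-C8. The forecast that C6 would trap C8 on the descent, after C7 was pushed out, does not hold. The blind forecast that C8-O5 would change before C7-C8 along the path holds: along the path C7-C8 lags behind C8-O5.

And the shape of the path? The forecast that the path would run in two stages does not hold: the path runs in one stage.

The same three distances are worth reading once more toward the close of the stretch. 95% into the stretch of the path in which the bonds change, the electronic energy at B3LYP-D3(BJ)/def2-SVP in the gas phase stands at 68.0 kcal/mol above the minimum at the reactant end of the path; C6-C8 is 1.39 Å long (bond order 1.02), C7-C8 is 2.13 Å long (0.14), C8-O5 is 2.25 Å long (0.03). The point at 95% of that stretch is not the path's end: its energy stands 34.8 kcal/mol above the minimum at the product end of the path. The step as a whole carries a reaction energy of 33.2 kcal/mol in electronic energy between the minima at the two ends of the path at B3LYP-D3(BJ)/def2-SVP in the gas phase.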